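On seeing `CC[n:5]1[n:9][c:1](C(C)C)[o:8][c:6]1=O>>CC[N-:5][N+:9]#[C:1]C(C)C.O=[C:6]=[O:8]`, the forecaster pictured a five-membered ring falling apart.

The step drawn here, read from left to right, is a loss of carbon dioxide from a 1,3,4-oxadiazol-2(3H)-one to a nitrile imine.

What do the structures show? The ring holds five atoms: C1, N9, N5, C6 and O8. C1 carries the isopropyl group and a double bond to N9, N5 carries the ethyl group, and C6 carries the carbonyl oxygen. Two bonds break, C1-O8 and N5-C6. In the drawn products C1-N9 rises to a triple bond and C6-O8 rises to a double bond, while N5 bears a formal negative charge and N9 a formal positive charge.

What height of barrier was in view? The forecaster reasoned that no new bond forms to repay the two that break. It argued that delocalization in the ring would be lost and that the product dipole would be high in energy. The forecaster concluded that these costs would all appear in the barrier.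

How should the two bonds stretch? The forecaster reasoned that C1 could tolerate partial positive character, since it carries the double bond to N9 and the electron-releasing isopropyl group. It expected C1-O8 to lengthen first and furthest, with O8 drawing electron density toward the departing carbon dioxide. The forecaster judged N5-C6 to be a stiffer, amide-like bond. N5 should take up its full negative charge only once both ring bonds were largely gone, and the ethyl group should give that charge little help. That bond was expected to stretch only moderately.

Where on the path should the transition state stand? The forecaster reasoned that the step would be clearly uphill, with carbon dioxide as its only driving force. With one bond expected to run ahead of the other, the transition state should sit around the middle of the path.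

How wide does the ring open at C1-O8? The optimised structures have a C1-O8 distance of 1.36 Å at the reactant end of the path and a C1-O8 distance of 2.55 Å at the transition state. For this distance, the forecast of 2.05 Å for C1-O8 turned out 0.50 Å too short.

The N5-C6 distance comes next. The calculation starts from an N5-C6 distance of 1.37 Å at the reactant end of the path and reaches an N5-C6 distance of 1.67 Å at the transition state. The forecast of 1.75 Å for N5-C6 turned out 0.08 Å too long, which counts as a hit.

What does the step cost? Unless the sentence names something else, read every energy as electronic energy at ωB97M-V/def2-TZVP on geometries from B3LYP-D3(BJ)/def2-SVP in the gas phase and every barrier as measured from the minimum at the reactant end of the path. The overall change is a 49.0 kcal/mol reaction energy in electronic energy between the minima at the two ends of the path at ωB97M-V/def2-TZVP//B3LYP-D3(BJ)/def2-SVP in the gas phase. The climb to the saddle point comes out as a barrier that comes to 58.1 kcal/mol in electronic energy above the minimum at the reactant end of the path at ωB97M-V/def2-TZVP//B3LYP-D3(BJ)/def2-SVP in the gas phase. The blind forecast of 39.0 kcal/mol for the barrier in electronic energy above the minimum at the reactant end of the path at ωB97M-V/def2-TZVP//B3LYP-D3(BJ)/def2-SVP in the gas phase turned out 19.1 kcal/mol too low.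

Where does the saddle point stand on the path? By bond order is meant the Wiberg bond order in the IAO basis, by charge the IAO charge, at B3LYP-D3(BJ)/def2-SVP. The path runs in one stage. The three-atom fragment has C1-N9 with a bond order of 2.31 at the transition state and N9-N5 with a bond order of 1.24. The departing fragment shows C6-O8 with a bond order of 1.59. The two ring bonds that break stand at C1-O8 with a bond order of 0.08 and N5-C6 with a bond order of 0.61. C1-O8 has covered 92% of the way to its product bond order, and N5-C6 has covered 48% of the way to its product bond order. On average the two breaking bonds stand at 70% of their change in bond order. Along the path C1-O8 changes before N5-C6. Regarding the place of the saddle point on the path, the blind forecast that the transition state would be central does not hold: the transition state is late.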